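How high is the barrier of this step, and how far does the number differ from one level of theory to another?

Let us start with the bonds that have to be made in `CS[c:6]1o[cH:8][cH:5][cH:3]1.N#Cc1cccc([CH:7]=[O:2])c1>>CS[C@:6]12O[C@H:8]([CH:5]=[CH:3]1)[C@@H:7](c1cccc(C#N)c1)[O:2]2`: C8-C7 and C6-O2 form. No bond breaks outright. C7-O2 drops to a single bond, as do C8-C5 and C3-C6, while C5-C3 rises to a double bond. As drawn, from left to right, this step is a hetero-Diels-Alder reaction of a diene with a heterodienophile.

Now read the partners. The five-membered ring of `CS[c:6]1[cH:3][cH:5][cH:8]o1` holds one oxygen between C6 and C8, and C6 carries the methylthio group. In `N#Cc1cccc([CH:7]=[O:2])c1`, C7 is the aldehyde carbon, on a benzene ring that also bears the cyano group. In `CS[C@@:6]12[CH:3]=[CH:5][C@@H:8](O1)[C@@H:7](c1cccc(C#N)c1)[O:2]2`, the old ring oxygen bridges C6 and C8, and C6 holds the sulfur as well as O2. At the saddle point the reacting atoms form a ring of six atoms, and this transition state is exo.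

The saddle point and the minima on both sides were optimised at B3LYP-D3(BJ)/def2-SVP, and every other level here is a single point on those structures. So two questions are open: how high is the barrier at that level, and what do the other levels give for the same structures?

To put numbers on this, the level is B3LYP-D3(BJ)/def2-SVP in the gas phase, the energies are given in electronic energy and a barrier is counted from the separated molecules, unless something else is named. The calculation gives a barrier of 20.0 kcal/mol above the separated molecules, in electronic energy at B3LYP-D3(BJ)/def2-SVP in the gas phase. Beside it stands a reaction energy that comes to 7.5 kcal/mol between the separate, relaxed molecules of the two sides, in electronic energy at B3LYP-D3(BJ)/def2-SVP in the gas phase.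

Take the next level, which keeps the basis set. This single point yields a barrier of 29.1 kcal/mol above the separated molecules, in electronic energy at B3LYP/def2-SVP//B3LYP-D3(BJ)/def2-SVP in the gas phase. For the two sides of the step it has a reaction energy that comes to 16.4 kcal/mol between the separate, relaxed molecules of the two sides, in electronic energy at B3LYP/def2-SVP//B3LYP-D3(BJ)/def2-SVP in the gas phase.

What does the dispersion term contribute to the barrier? At B3LYP-D3(BJ)/def2-SVP, in electronic energy, the D3(BJ) dispersion term lowers the barrier, counted from the separated molecules, by 9.1 kcal/mol.

That leaves the level with another functional and another basis set. Its single point yields a barrier of 20.9 kcal/mol above the separated molecules, in electronic energy at ωB97M-V/def2-TZVP//B3LYP-D3(BJ)/def2-SVP in the gas phase. With it comes a reaction energy that comes to 2.2 kcal/mol between the separate, relaxed molecules of the two sides, in electronic energy at ωB97M-V/def2-TZVP//B3LYP-D3(BJ)/def2-SVP in the gas phase.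

And the shift against the geometry's own level? With B3LYP-D3(BJ)/def2-SVP as the reference, ωB97M-V/def2-TZVP//B3LYP-D3(BJ)/def2-SVP moves the barrier, counted from the separated molecules, by no more than 0.9 kcal/mol, in electronic energy in the gas phase: the two values count as about the same.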